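`COC(=O)[CH:4]=[N+:1]=[N-:6].C[C:2]#[CH:9]>>COC(=O)[C@H:4]1[N:1]=[N:6][C:2](C)=[CH:9]1`

`O=S(=O)(c1ccccc1)[CH:4]=[N+:1]=[N-:6].C[C:2]#[CH:9]>>C[C:2]1=[CH:9][C@@H:4](S(=O)(=O)c2ccccc2)[N:1]=[N:6]1`

The pair shown is made of two reactions of a single class: each time, from left to right as drawn, a 1,3-dipolar cycloaddition of a diazo compound to an alkyne.

The two reactions differ in one group: the methoxycarbonyl member has a methoxycarbonyl group where the phenylsulfonyl member has a phenylsulfonyl group. On the left-hand side of each member stand two separate molecules. One is the diazo compound, a chain of C4, N1 and N6 with a formal positive charge on N1 and a formal negative charge on N6; C4 bears one hydrogen and the group that varies. The other is the alkyne, whose triple bond C9-C2 has a hydrogen on C9 and a methyl group on C2. On the right-hand side of each member stands one molecule, built on a five-membered ring of C4, N1, N6, C2 and C9. In both members the right-hand side has two bonds that the left-hand side lacks: C4-C9 forms and N6-C2 forms. C4-N1 drops to a single bond, C9-C2 drops to a double bond, and the formal charges on N1 and N6 are gone. The group that varies sits on C4 on both sides, directly on an atom whose bonds change. The methoxycarbonyl group is attached to C4 through its carbonyl carbon, the phenylsulfonyl group through its sulfur; the phenyl ring of that group lies further off, on the sulfur.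

Neither the kind of energy nor the level changes: each number is an electronic reaction energy at B3LYP-D3(BJ)/def2-SVP; either member's reaction energy is a difference between the separate, relaxed molecules of the two sides: right-hand side less left-hand side; lower means further towards the negative; at 1.0 kcal/mol or less apart, two reaction energies are too close to call; structures are not part of the comparison: reactants and products are the gas-phase ones in both media.

In the gas phase, -45.2 kcal/mol is computed as the reaction energy of the methoxycarbonyl member, -57.2 kcal/mol as that of the phenylsulfonyl member; the phenylsulfonyl member's reaction energy is the lower of the two, by 12.0 kcal/mol.

In a conductor-like polarizable continuum model of acetonitrile the methoxycarbonyl member shows a reaction energy of -45.7 kcal/mol, the phenylsulfonyl member one of -56.9 kcal/mol: the phenylsulfonyl member is lower in reaction energy by 11.2 kcal/mol.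

Subtracting the methoxycarbonyl member's reaction energy from the phenylsulfonyl member's gives the energy of a formal exchange: the phenylsulfonyl member's reaction forwards, the methoxycarbonyl member's backwards.

On going from the gas phase to the conductor-like model of acetonitrile the reaction energy of the methoxycarbonyl member shifts by -0.5 kcal/mol, the one of the phenylsulfonyl member by +0.3 kcal/mol; the difference was -12.0 kcal/mol and becomes -11.2 kcal/mol: a change of 0.8 kcal/mol.

In this class, where 566 pairs of 491 reactions are counted, the median shift of a reaction energy is 1.1 kcal/mol in size, the median change of a difference 0.6 kcal/mol; eight in ten differences change by 1.5 kcal/mol or less; for the 448 pairs that can be ranked in the gas phase, the ranking in the conductor-like model of acetonitrile is the same in 386, reversed in 2 and too close to call in 60; this pair was itself counted for the class.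

On a further pair from this class, estimate the difference in the conductor-like model of acetonitrile by the one in the gas phase; eight times out of ten the two lie within 1.5 kcal/mol; the lower member stays the lower in 386 of 448 pairs that can be ranked; a difference changes by 0.6 kcal/mol in the median, a reaction energy on its own shifts by 1.1 kcal/mol: more, though not twice as much; the 1.5 kcal/mol reflects how the differences scatter, not how accurate the continuum model is.

Carried over unchanged, this pair's difference would be off by 0.8 kcal/mol, within the 1.5 kcal/mol allowed; in the gas phase as in the conductor-like model of acetonitrile, the lower reaction energy belongs to the phenylsulfonyl member.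

How often such an estimate holds was counted on some computed cases of the class; for further cases it may hold less often.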